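Exam question: take the step `[CH:3]#[N+:2][O-:4].Cc1cccc([C:5](C)=[O:6])c1>>Cc1cccc([C@@:5]2(C)[O:4][N:2]=[CH:3][O:6]2)c1` from its drawn structures to its barrier and its end point.

What does it take to close these two molecules into one ring? The step drawn here, read from left to right, is a 1,3-dipolar cycloaddition of a nitrile oxide to a carbonyl group. Partner A is `[CH:3]#[N+:2][O-:4]`, which bears N2, C3 and O4, and partner B is `C[C:5](=[O:6])c1cccc(C)c1`, which bears C5 and O6. In partner A, C3 carries one hydrogen and a triple bond to N2; N2 carries the formal positive charge and O4, bonded to N2, the formal negative charge. In partner B, C5 carries a methyl group, a double bond to O6 and a benzene ring that bears its own methyl group in the meta position.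

Two bonds form, C3-O6 and O4-C5, and none is drawn as breaking. O6-C5 drops to a single bond, and C3-N2 is drawn double on the product side. The product ring holds five atoms: C5, O4, N2, C3 and O6.

Does the path stop at an intermediate on the way? The path runs in one stage. Its saddle point has a single imaginary frequency of 495i cm-1.

How long are the two new bonds at that point? The optimised structure has 1.88 Å for C3-O6 and 2.28 Å for O4-C5 at the transition state. At the other end of the path stand C3-O6 at 1.35 Å at the product end of the path and O4-C5 at 1.43 Å.

By bond order is meant the Wiberg bond order in the IAO basis, by charge the IAO charge, at B3LYP-D3(BJ)/def2-SVP. How far has each new bond come on that measure? The bond order of C3-O6 at the transition state, 0.37, is larger than that of O4-C5, 0.23. In terms of progress, C3-O6 stands at 35% of its change in bond order at the transition state, and O4-C5 stands at 25% of its change in bond order. The old bonds of the two partners show C3-N2 with a bond order of 2.14, O6-C5 with a bond order of 1.49 and N2-O4 with a bond order of 1.35.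

Where between reactants and product does the saddle point lie? On average the two forming bonds stand at 30% of their change in bond order, and the transition state is early.

How high is it? What follows is electronic energy at ωB97M-V/def2-TZVP on geometries from B3LYP-D3(BJ)/def2-SVP in the gas phase, with each barrier counted from the separated molecules, wherever nothing else is named. The calculation gives a barrier of 17.1 kcal/mol above the separated molecules, in electronic energy at ωB97M-V/def2-TZVP//B3LYP-D3(BJ)/def2-SVP in the gas phase.

What does it cost to bend each partner into shape, and what comes back from their contact? The 25.5 kcal/mol of electronic energy to distort partner A, the 4.3 kcal/mol of electronic energy to distort partner B and the electronic interaction energy of -15.6 kcal/mol between them add up to the barrier of 14.2 kcal/mol in electronic energy above the separated molecules at B3LYP-D3(BJ)/def2-SVP in the gas phase.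

Where does the step end? It closes with a reaction energy that comes to -35.8 kcal/mol between the separate, relaxed molecules of the two sides, in electronic energy at ωB97M-V/def2-TZVP//B3LYP-D3(BJ)/def2-SVP in the gas phase.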